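I start at the reactant end of the path, with the reaction as drawn: `CC(=O)[C:2]1=[CH:3][C@@H:9](C)[S:5](=O)(=O)[CH2:1]1>>CC(=O)[C:2](/[CH:3]=[CH:9]\C)=[CH2:1].O=[S:5]=O`. I read the left side slowly. The reactant has a five-membered ring with one sulfur in it. Walking round that ring, I meet C1, C2, C3, C9 and S5, and S5 is bonded back to C1. S5 carries two oxygens. C1 is a methylene. C2 carries the acetyl group. C9 carries a methyl group and one hydrogen. C2 and C3 share the one double bond of the ring.

Now the right side. S5 stands apart with its two oxygens: `O=S=O`. The four carbons of the ring form an open chain in `[CH2:1]=[C:2](/[CH:3]=[CH:9]\C)C(C)=O`, with the acetyl group still on C2 and the methyl group still on C9.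

Now I list the changes. Two bonds break: C9-S5 and C1-S5. C9-C3 rises to a double bond. C2-C1 rises to a double bond. C3-C2 drops to a single bond. Along the chain C1, C2, C3, C9, the drawn pattern runs single, double, single on the left and double, single, double on the right.

The step drawn here, read from left to right, is a cheletropic loss of sulfur dioxide from a 3-sulfolene to a diene.

Three things are open for me. Where does the transition state lie? Do C9-S5 and C1-S5 change together or one after the other? How high is the barrier? I take them as the path brings them.

I need a scale for the energies. Unless something else is named, an energy here is an electronic energy at B3LYP-D3(BJ)/def2-SVP in the gas phase, and a barrier is counted from the minimum at the reactant end of the path. I need a scale for the bonds as well. By bond order is meant the Wiberg bond order in the IAO basis, by charge the IAO charge.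

My eye goes to S5 and the two carbons bonded to it. At 3% of the stretch of the path in which the bonds change the electronic energy at B3LYP-D3(BJ)/def2-SVP in the gas phase is 6.6 kcal/mol above the minimum at the reactant end of the path, with C9-S5 at 1.93 Å (bond order 0.67), C1-S5 at 1.86 Å (0.72).

Next I stay with the same two bonds and move along the path to the saddle point. Where does it lie? The transition state lies at 54% of the stretch of the path in which the bonds change. Judged by how far the bond changes have come, the transition state is central. I look at S5 again, and at its distance to C9 and to C1. At 54% of the stretch of the path in which the bonds change the electronic energy at B3LYP-D3(BJ)/def2-SVP in the gas phase is 22.2 kcal/mol above the minimum at the reactant end of the path, with C9-S5 at 2.48 Å (bond order 0.26), C1-S5 at 2.23 Å (0.39). The point at 54% of that stretch is not the path's end: its energy stands 21.4 kcal/mol above the minimum at the product end of the path. The step has a reaction energy in electronic energy between the minima at the two ends of the path at B3LYP-D3(BJ)/def2-SVP in the gas phase that comes to 0.8 kcal/mol.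

How high is the barrier, then? For this step the calculation finds a barrier of 22.2 kcal/mol in electronic energy above the minimum at the reactant end of the path at B3LYP-D3(BJ)/def2-SVP in the gas phase. Beside it I place a barrier of 36.7 kcal/mol in electronic energy above the minimum at the reactant end of the path at ωB97M-V/def2-TZVP//B3LYP-D3(BJ)/def2-SVP in the gas phase.

I still owe the question on the two breaking bonds. Where along the stretch does each of C9-S5 and C1-S5 reach its midpoint? C9-S5 is half changed at 41% of the stretch of the path in which the bonds change, and C1-S5 is half changed at 54% of that stretch. My last question is on the path as a whole. How many stages does the path have? The path runs in one stage. This step's reaction energy is better taken from ωB97M-V/def2-TZVP, which on the same geometries gives +14.1 kcal/mol.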